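The forecaster thought of the carboxylic acid as an internal proton donor at first sight of the drawing: `c1cc(-n2c(Oc3ccc(OC)cc3)c(c(C)n2)[CH:10]=[O:5])ccc1.[OH:7][C:1]([C@H]1[N:3](CCC1)/[CH:9]=[CH:4]/C)=O>>n1(-c2ccccc2)c(Oc2ccc(cc2)OC)c([C@H:10]([OH:5])[C@H:4](C)/[CH:9]=[N+:3]2\CCC[C@H]2[C:1](=O)[O-:7])c(n1)C`.

As drawn, the step is an addition of a proline enamine to an aldehyde.

Which bonds change? In the reactants C4 and C9 share a double bond, N3 sits on C9, C10 and O5 form the aldehyde group, and H7 sits on O7. In the product C10-C4 and O5-H7 are new bonds, and H7-O7 is lost. C9-C4 becomes single, N3-C9 becomes double with a positive charge on N3, C10-O5 turns into a single bond, and O7 carries a negative charge.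

How short should the forming bond be? The forecaster judged the aldehyde not especially electrophilic. It reasoned that the conjugation of the carbonyl with the electron-rich pyrazole would be lost on addition. The transition state should therefore be later, with a fairly short C10-C4. The forecaster reasoned that nothing would stabilise the separating charges, so C10-C4 would have to be well developed.

How far should the proton move? The forecaster argued that the growing alkoxide on O5 would need neutralising by a substantial proton transfer. H7-O7 should be clearly stretched. The proton should lie between the two oxygens and should stay nearer O7.

How high should the barrier be? The forecaster reasoned that attraction between the two large molecules would offset much of the intrinsic cost. It expected a free-energy price for joining two molecules into one ordered structure.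

What does the calculation say on the height? Throughout the rest, the measure is gas-phase free energy (298 K and 1 atm, Grimme's treatment of low modes), from the isolated molecules, if nothing else is said. The geometries and energies rest on OrbMol v2, a neural network potential. This step has a 10.1 kcal/mol reaction energy, between the isolated, relaxed molecules of both sides. The computation shows a 20.9 kcal/mol barrier for the addition. The blind guess of 20.0 kcal/mol for the barrier came out 0.9 kcal/mol too low. A single initial conformer lies behind the barrier.

How long is the forming bond? The optimised structures give C10-C4 at 1.93 Å in the transition state and a C10-C4 distance of 1.57 Å at the end of the path. The blind guess of 1.95 Å for C10-C4 at the saddle proved 0.02 Å too long.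

How far have the heavy-atom bonds changed at the saddle point? The Wiberg bond orders were taken from GFN2-xTB. The new carbon-carbon link shows C10-C4 with a bond order of 0.45 in the transition state. Around the enamine unit the computed structure has C9-C4 with a bond order of 1.33 and N3-C9 with a bond order of 1.43. At the carbonyl and the acid group it has C10-O5 with a bond order of 1.36 and O7-C1 with a bond order of 1.28.

Which oxygen holds H7 in the transition structure? O5-H7 at the transition state, 1.36 Å, is longer than H7-O7, 1.09 Å. The bond orders there are O5-H7 with a bond order of 0.26 in the transition state and H7-O7 with a bond order of 0.57. The new hydroxyl group shows O5-H7 measuring 0.99 Å in the path's last minimum. The acid group shows H7-O7 at 0.98 Å in the path's first minimum and an H7-O7 distance of 1.09 Å in the transition state. The forecast of 1.20 Å for H7-O7 came out 0.11 Å too long. The potential was fitted to ωB97M-V in def2-TZVPD. A correction fitted to DFT on like steps lowered the energy of the saddle point by three tenths of a kcal/mol.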